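You asked how these two amides turn, and the place to start is what stays put: on both sides of the step every bond is in place, every atom keeps its neighbours, and the end drawing repeats the start drawing. Case A is `c1(/C=N/NC(=O)c2[c:1]([nH:2]nc2)[NH:4][C:3](C)=[O:5])ccccc1`, and case B is `c1(C)c(c2c([c:13](ccc2)[NH:9][C:12](=[O:10])[C:11]([F:8])(F)F)o1)[N+](=O)[O-]`. Both energies and geometries rest on a neural network potential, OrbMol v2.

At the moving part the drawings are alike, with a carbonyl carbon bonded to a nitrogen that carries a hydrogen and an aromatic ring carbon. In each the step is a rotation around the carbon-nitrogen bond in an N-aryl amide. What hangs on those atoms differs: C3 holds a methyl group where C12 holds a trifluoromethyl group, and C1 belongs to a pyrazole ring, bonded to the ring nitrogen that bears H2, where C13 belongs to the benzene ring of a benzofuran, beside the ring carbon that bears the furan oxygen. These molecules differ in more than the groups next to the axis. Further out, the pyrazole carries a carbonyl arm ending in a hydrazone with a phenyl ring, and the furan ring carries a methyl group and a nitro group.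

Now follow the first amide through its turn. Before the turn C1 of case A stands on the side of O5, and after the turn H4 does. Keep an eye on the bond that carries the motion. C3-N4 of case A reads 1.45 Å at the saddle, against 1.37 Å before the turn and 1.38 Å after the turn. On the drawing, H2 sits on the ring and O5 on the carbonyl, with the amide link between them. At the saddle point the contact H2···O5 of case A comes to 3.2 Å; it is 2.1 Å before the turn and 4.3 Å after the turn. The measure is gas-phase electronic energy, from the first minimum. The path takes a climb of 22.1 kcal/mol to the saddle point for case A. Each barrier comes from one starting conformer only. The second minimum of case A sits 9.8 kcal/mol above the first. The potential mimics ωB97M-V in def2-TZVPD.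

The second amide runs the same course. Before the turn C13 of case B stands on the side of O10, and after the turn H9 does. At the saddle point both groups on N9 of case B lean toward O10, one on each face of the carbonyl plane. The torsions on the carbonyl trace this. The torsion O10-C12-N9-H9 of case B reads 63° in the transition structure, against about 175° before the turn and about 0° after the turn. The dihedral angle O10-C12-N9-C13 of case B moves from about 0° through -67° in the transition state to about -175°. Next come the bonds at the carbonyl carbon. C12-N9 of case B reads 1.43 Å in the transition state, against 1.36 Å before the turn and 1.36 Å after the turn. C12-O10 of case B goes from 1.20 Å before the turn to 1.19 Å at the saddle and to 1.21 Å after the turn, and C12-C11 of case B is 1.55 Å at all three points. The nitrogen holds C12, C13 and H9, and those bonds give its angle sum. The angle sum at N9 of case B moves from 360° through about 340° at the saddle to 360°. A turn about C13-N9 of case B comes with the motion, and a turn about C12-C11 of case B comes with the motion. The first of these bonds joins the amide nitrogen to the benzene ring, and the second joins the carbonyl to the trifluoromethyl group. The dihedral angle N9-C12-C11-F8 of case B reads -167° at the saddle point, against about -110° before the turn and about -100° after the turn. One way over the top was located per molecule, and others may exist. The energy account of this path is a climb of 16.2 kcal/mol to the saddle point for case B, with 12.3 kcal/mol for the reverse step of case B. The second minimum of case B sits 3.9 kcal/mol above the first. Set the two climbs side by side. Case B passes over a barrier 5.9 kcal/mol lower than that of case A.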